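How high a barrier stands in front of this ring closure? I write the step down as drawn: `c1c(c(OC[CH:4]=[CH2:8])[c:6]cc1Nc1c2c(ncn1)n(cn2)[C@@H]1O[C@@H]([C@H]([C@H]1O)O)COC)F>>[C@@H]1([C@@H](O[C@@H]([C@H]1O)COC)n1c2c(nc1)c(ncn2)Nc1cc(F)c2OC[C@H:4]([CH2:8])[c:6]2c1)O`. Read left to right, the step is a five-membered ring closure by an aryl radical on an allyl group.

I read the reactant. The unpaired electron sits on C6, a carbon of the fluorinated benzene ring. One neighbour of C6 is the ring carbon that bears the ether oxygen. The other neighbour is a ring carbon with a hydrogen. The fluorine stands on the far side of the oxygen-bearing carbon. The ether oxygen carries a methylene group, and that methylene carries C4. C4 is doubly bonded to C8, the terminal carbon of the allyl group.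

Now the bonds. One bond forms: C4-C6. Nothing breaks. C8-C4 becomes single. I count the new ring: two benzene carbons, the oxygen, the methylene and the inner allyl carbon. That makes five atoms. In the product the unpaired electron sits on C8, a methylene outside the new ring.

I have two open questions about the transition state. How close are the two carbons that bond? How far has the double bond stretched?

The optimised structure has a C4-C6 separation of 2.31 Å in the transition structure, against a C4-C6 distance of 1.52 Å at the path's end. For the double bond I set three pictures side by side: a C8-C4 distance of 1.32 Å at the path's reactant end, a C8-C4 distance of 1.34 Å at the transition state, a C8-C4 distance of 1.48 Å at the product end.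

I turn to the energy: values are gas-phase free energy (1 atm, 298 K, low modes after Grimme), measured from the path's first minimum. Both geometries and energies were computed with OrbMol v2, which is a neural network potential.

How high is the climb? The calculation gives this step a 2.8 kcal/mol barrier. And where does the step finish? I write down a reaction energy that comes to -33.1 kcal/mol between the two end minima. The path began from one starting conformer. The potential approximates ωB97M-V with def2-TZVPD.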